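Let us put the groups around the reacting atoms on the board, as drawn: `COc1cc(C(=O)NC(=S)Nc2c(F)ccc(N(C[CH:6]=[CH2:3])C(=O)c3ccccc3)[c:4]2)cc(OC)c1OC>>COc1cc(C(=O)NC(=S)Nc2c(F)ccc3[c:4]2[CH2:3][CH:6]CN3C(=O)c2ccccc2)cc(OC)c1OC`. C4 is a ring carbon with an open valence, and it stands between the ring carbon bearing the thiourea nitrogen and the ring carbon bearing the amide nitrogen. That amide nitrogen carries a benzoyl group and an allyl group, whose alkene has C6 as its inner carbon and C3 as its terminal methylene. One bond forms, C3-C4, and C3-C6 becomes single. In the product, C6 bears the unpaired electron.

The step is a closure of a six-membered ring by an aryl radical onto an allyl group.

What should such a step look like from the structures alone? The forecaster reasoned that the aryl radical at C4 would be very reactive and that the step would be strongly exothermic. It reasoned that the transition state should be early, with a long forming bond and an only slightly distorted alkene. The forecaster argued that the intrinsic cost of adding to a terminal alkene should be low. Against that, the short tether should make it hard for the radical orbital to reach the far end of the double bond. Freezing the tether rotors should add a further penalty to the free energy.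

What does the saddle point look like? The optimised structure has C3-C4 at 2.37 Å at the saddle, beside C3-C6 at 1.35 Å at the transition state. We set next to that a C3-C6 distance of 1.32 Å in the path's first minimum. On the other side we read a C3-C4 distance of 1.51 Å at the product end of the path, with C3-C6 of length 1.49 Å at the path's end. The blind guess of 2.27 Å for C3-C4 in the transition structure was 0.10 Å too short.

Now the height of the barrier. Gas-phase free energy (low modes after Grimme, 298 K, 1 atm) is meant, measured from the path's first minimum. Behind the energies and geometries stands OrbMol v2 (a neural network potential). For this closure the computation yields a barrier of 3.4 kcal/mol. The blind forecast of 9.0 kcal/mol for the barrier turned out 5.6 kcal/mol too high. One starting conformer underlies the barrier.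

Where does the step land? Here we write down a reaction energy of -37.8 kcal/mol, between the minima at either end. The potential approximates ωB97M-V/def2-TZVPD.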